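Four bonds to keep straight: in `C[O:9][CH:1]1C[O:5][CH2:2]1>>C[O:9][CH2:2][C@H:1]1C[O:5]1`, O9-C2 and C1-O5 have to be made, O5-C2 and O9-C1 broken. This step is classed by the bonds that change in it: two carbon-oxygen bonds form and two carbon-oxygen bonds break; the other members are steps that start from one molecule, taken from two public data sets and computed anew, that share this pattern. For the class it counts which bonds change and which of them share an atom, nothing else in the molecule; no member has more than 9 non-hydrogen atoms.

The reactant is an oxetane: a saturated four-membered ring of O5, C2, C1 and one unlabelled methylene carbon. C1 is bonded to both ring methylene carbons and carries one hydrogen plus a methoxy group, attached through O9. C2 is a methylene carbon sitting between C1 and O5. O9 has C1 and its methyl carbon as neighbours, and O5 has C2 and the unlabelled methylene carbon. Note for later: everything is neutral and every bond is drawn single. Each oxygen swaps one carbon partner for the other one: O9 trades C1 for C2, O5 trades C2 for C1. At the saddle point the reacting atoms O9, C1, O5 and C2 form a ring of four atoms. The product, `C[O:9][CH2:2][C@H:1]1C[O:5]1`, is an epoxide, with a new three-membered ring of C1, O5 and the unlabelled methylene carbon. C1 now bears O5 and is drawn as a stereocentre, while C2 is a methylene carbon outside the ring, bearing O9 and its methyl group.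

Electronic energies in the gas phase, barriers from the minimum at the reactant end of the path; both levels on geometries from B3LYP-D3(BJ)/def2-SVP. 78.2 kcal/mol at B3LYP-D3(BJ)/def2-SVP, 81.6 kcal/mol at ωB97M-V/def2-TZVP: this step's barrier moves by +3.4 kcal/mol between the two. Its class, 127 steps computed alike, has a median of +3.4 kcal/mol for that change, with eight of ten from +0.9 kcal/mol to +5.3 kcal/mol: this step lies inside that span. To estimate the barrier at ωB97M-V/def2-TZVP of a next step computed alike, take its barrier at B3LYP-D3(BJ)/def2-SVP, add the median of the class and keep 2.5 kcal/mol as allowance; eight of ten or more of the counted steps lay inside. Left as it stands, this step's 78.2 kcal/mol at B3LYP-D3(BJ)/def2-SVP lies 3.4 kcal/mol from its barrier at ωB97M-V/def2-TZVP; adding the median gives 81.6 kcal/mol and leaves 0.0 kcal/mol: within the allowance. This step belongs to the 127 steps counted.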